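Student: How high is the barrier for this step, and how far have the bonds changed at its transition state?

Tutor: Let us take it slowly, and begin with what is drawn: `C1(C)(C)[C@@]2(C(C[C@H]1C[CH2:1]2)=O)CS(N1[C@@H]2CN(c3ccc(cn3)C(F)(F)F)[C@@H](C2)C1)(=O)=O.[O:7][N:3]1C(=O)c2ccccc2C1=O>>c1nc(N2[C@H]3C[C@@H](C2)N(S(=O)(=O)C[C@@]24C(C[C@H](C4(C)C)C[CH:1]2)=O)C3)ccc1C(F)(F)F.C1([N:3]([OH:7])C(=O)c2c1cccc2)=O`

On the left stand the substrate and the phthalimide oxyl. The substrate is a bicyclic ketone with a sulfonylmethyl arm, and C1 is a ring carbon bonded to the quaternary carbon that bears this arm. The phthalimide oxyl has its radical on O7, which is bonded to N3. On the right, C1 carries the radical and the former H1 sits on O7. So C1-H1 breaks and H1-O7 forms.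

As drawn, the step is a hydrogen atom transfer to the phthalimide N-oxyl radical.

Now think like someone with no computer at hand. The forecaster was given the drawings, the changing bonds, the method and what was asked, but no number. The forecaster reasoned that the radical at C1 would gain no conjugative stabilisation from the ketone. It judged that the rigid bicycle would resist the flattening of a radical centre, so the carbon-hydrogen bond should be somewhat stronger than in an open secondary alkane. The forecaster thought the new oxygen-hydrogen bond comparatively weak, so the step should run uphill. The forecaster reasoned that the ketone and sulfonyl groups would reduce the polar help to the electrophilic oxyl. The forecaster concluded that these factors would give a barrier higher than at an activated benzylic position. It also expected a late transition state because of that climb. The hydrogen should sit closer to O7 in bonding terms, and C1-H1 should be well stretched.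

Now we can turn to the calculation, and first to what its energies mean: energies are gas-phase electronic energy, measured from the complex of both partners. Both energies and geometries were computed with OrbMol v2, which is a neural network potential. The potential was fitted to ωB97M-V/def2-TZVPD. Every electronic energy carries a correction from a small network taught on similar steps at the potential's target DFT level.

How high is the step, then? It comes out with a 25.2 kcal/mol barrier. The blind forecast of 20.0 kcal/mol for the barrier was 5.2 kcal/mol too low. The start is one located arrangement of the partners, in one conformer, which need not be the lowest.

The same step carries an energy of reaction of 15.5 kcal/mol, between the path's two minima, the products lying together as one complex.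

Next, look at the geometry. On the phthalimide side the calculation gives N3-O7 of length 1.25 Å at the start of the path, N3-O7 at 1.33 Å at the saddle point and N3-O7 at 1.36 Å at the path's product end.

What about the bond that breaks? The substrate side gives C1-H1 measuring 1.09 Å at the path's start, and the saddle point gives a C1-H1 separation of 1.35 Å in the transition structure. The forecast of 1.33 Å for C1-H1 turned out 0.02 Å too short.

And the bond that forms? The optimised structures show H1-O7 of length 1.19 Å at the saddle and H1-O7 at 0.98 Å in the path's last minimum. The blind forecast of 1.17 Å for H1-O7 in the transition structure was 0.02 Å too short. The electronic energies contain no zero-point energy, while a hydrogen moves in this step.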